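Same atoms and same bonds on both sides of this step: nothing forms or breaks, and a single drawing serves for both ends. `C1CCC[C@H:6]([N:4]([C:5](=[O:2])[CH3:1])[CH3:3])c2nc(c(O)c(n21)=O)C(=O)NCc1ccc(cc1)F`

The moving part is C5-N4, which ties the acetyl group, with its methyl C1 and its oxygen O2, to a nitrogen that also holds the methyl C3 and the ring carbon C6. The step is a turn around the carbon-nitrogen bond in a tertiary amide. The fused ring system, the hydroxyl and the fluorobenzyl amide keep their bonds as drawn. Structures and energies come from the neural network potential OrbMol v2. A blind forecast came first, made from the drawing, the type of step and a note on the start, with no number in view.

The forecaster read this as a crowded tertiary acetamide and reasoned that turning about C5-N4 broke the nitrogen's donation into the carbonyl, making the barrier mainly the loss of that donation. A simple dialkyl acetamide in the gas phase served as its reference point. It took the start as probably the better rotamer, with the branched C6 beside O2 and the small C3 facing C1. Still, it judged that C6, heavily substituted and next to the ring and the electron-poor pyrimidinone, left some strain in the ground state, and that the twisted saddle relieved part of it as the nitrogen pyramidalised. The electron-withdrawing ring on C6 weakened the donation a little as well, it reasoned, and that trimmed the barrier further. It saw the hydroxyl and the side-chain amide as busy with their own internal hydrogen bonds, which left O2 without an anchor that raised the barrier. It therefore settled just under the reference figure and pictured the axis stretching at the saddle to almost a single bond between a carbonyl carbon and a pyramidal nitrogen.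

Now the calculation. Gas-phase electronic energy is meant, counted from the starting minimum, save where noted. This turn costs an 18.7 kcal/mol barrier in electronic energy. One starting conformer stands behind the barrier. Adding thermal terms gives a barrier of 19.0 kcal/mol in free energy (298 K, one atmosphere, low modes after Grimme). The guess of 17.0 kcal/mol for the barrier in electronic energy ended up 1.7 kcal/mol too low. The end minus the start is -0.6 kcal/mol in electronic energy, too little to call one the lower. In free energy at 298 K, end minus start is 0.1 kcal/mol. The side of O2 is held by C6 at the start and by C3 at the end. At the saddle point the dihedral angle O2-C5-N4-C3 comes to 65°; it is about -170° at the start and about 5° at the end. The torsion O2-C5-N4-C6 reads -65° at the saddle, against about -5° at the start and about 155° at the end. At the transition state both groups on N4 lean toward O2, one on each face of the carbonyl plane. C5-N4 comes to 1.45 Å at the saddle point, against 1.37 Å at the start and 1.38 Å at the end. The guess of 1.45 Å for the axis at the saddle point met the computed value. The sum of the three bond angles at N4 goes from 359° at the start to about 335° at the saddle point and to 351° at the end. C5-O2 comes to 1.20 Å at the saddle point, against 1.22 Å at the start and 1.22 Å at the end. Just one of the two paths over the top was computed. A turn about N4-C6 comes with the motion. OrbMol v2 imitates ωB97M-V in def2-TZVPD.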